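I look at `C=C(N)/[C:8](N)=[C:4](/[C:6]#N)[NH2:7]` and at `C=C(N)[C:8](N)([C:6]#N)[C-:4]=[NH2+:7]`, and I start with the forecaster's first thought. The forecaster thought of the step as a shift of the cyano group from one alkene carbon to its neighbour. I check that against the drawing. The cyano carbon is C6. It sits on C4, which also bears the amino nitrogen N7. C4 is drawn with a double bond to C8, and C8 bears an amino group of its own. In the product C6 sits on C8. So C4-C6 breaks and C8-C6 forms. C4 is left with two neighbours and a formal negative charge, next to N7 with a formal positive charge, and C4-N7 rises from a single to a double bond. C8 now has four single bonds.

I commit to that reading and go on with the forecast. The forecaster reasoned that the starting enamine would be stabilized by conjugation of its amino groups with the cyano group. It reasoned that the product would give this up and would carry a divalent carbon. The step should therefore cost energy, the forecaster argued, and the saddle point should lie toward the product side. The forecaster pictured C6 bridging both carbons of the former double bond. It thought that a cyano group could pass through such a bridge with some ease, and that both amino groups would help. Even so, the forecaster judged that making the divalent carbon would be costly, so it expected a barrier above that of ordinary shifts. For the two partial bonds the forecaster expected stretched distances at the saddle point.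

Now the calculation. Geometry comes before energy. The three reacting atoms C4, C6 and C8 form a three-membered ring at the saddle point. The calculation gives lengths of 1.65 Å for C8-C6 and 1.71 Å for C4-C6 at the transition state. For reference I take the two ends of the path. The starting minimum has C4-C6 at 1.43 Å at the reactant end of the path. The final minimum has C8-C6 at 1.49 Å at the product end of the path.

Next I ask how far the bonds have changed. A convention is needed here: charges are IAO charges and bond orders are Wiberg bond orders in the IAO basis, at B3LYP-D3(BJ)/def2-SVP. The calculation gives a bond order of 0.65 for C8-C6 at the transition state and a bond order of 0.58 for C4-C6. The framework under the bridge shows a bond order of 1.10 for C4-C8 and a bond order of 1.38 for C4-N7. As for progress, on average the two forming and breaking bonds stand at 57% of their change in bond order. As for the course of the path, along the path the bonds change in one stage.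

What happens to the charge on the carbon that gives up the cyano group? The calculation puts -0.01 e on C4 at the reactant end of the path. At the saddle point it puts -0.13 e on C4 at the transition state.

Now the energies. Another convention: energies are given in electronic energy at ωB97M-V/def2-TZVP//B3LYP-D3(BJ)/def2-SVP in the gas phase, unless something else is named, and a barrier is counted from the minimum at the reactant end of the path. The climb comes out as a barrier of 63.6 kcal/mol in electronic energy above the minimum at the reactant end of the path at ωB97M-V/def2-TZVP//B3LYP-D3(BJ)/def2-SVP in the gas phase. The whole step comes out with a reaction energy of 36.7 kcal/mol in electronic energy between the minima at the two ends of the path at ωB97M-V/def2-TZVP//B3LYP-D3(BJ)/def2-SVP in the gas phase.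

I go through the verdicts item by item. On the new bond: the blind forecast of 2.05 Å for C8-C6 at the transition state came out 0.40 Å too long. On the old bond: the forecast of 1.95 Å for C4-C6 came out 0.24 Å too long. On the place of the saddle point along the path: the blind forecast that the transition state would be late does not hold: the saddle point is central. On the height of the climb: the blind forecast of 52.0 kcal/mol for the barrier in electronic energy above the minimum at the reactant end of the path at ωB97M-V/def2-TZVP//B3LYP-D3(BJ)/def2-SVP in the gas phase came out 11.6 kcal/mol too low.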